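In `CO[C:4]([O:2][C@H:9](C)[CH:1]=[CH2:8])=[CH2:5]` the carbon C4 bears a methoxy group, the methylene end C5 and the oxygen O2. O2 is joined to C9, which carries a methyl group and the vinyl unit made of C1 and C8. The product `CO[C:4](=[O:2])[CH2:5][CH2:8]/[CH:1]=[CH:9]/C` is a methyl ester with an internal double bond. Reading one structure against the other, C5-C8 forms and O2-C9 breaks. C4-O2 rises to a double bond and so does C9-C1. C5-C4 drops to a single bond, as does C1-C8. At the transition state the reacting atoms form a ring of six atoms, in the boat shape.

The forecaster reasoned that the methoxy group on C4 acts as a donor and should ease the step. It reasoned that the methyl group on C9 should help the carbon-oxygen bond to part. The boat shape was expected to cost energy against a chair, so that the barrier should be pushed upward. For the reaction energy the forecaster argued that an ester carbonyl should be worth much more than the double bond given up for it, and that the internal alkene should add to the release.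

A convention comes before any energy: what follows is electronic energy at ωB97M-V/def2-TZVP on geometries from B3LYP-D3(BJ)/def2-SVP in the gas phase wherever nothing else is named, with each barrier counted from the reactant at its lowest located minimum. For the climb to the saddle point the calculation finds a barrier of 25.4 kcal/mol in electronic energy above the reactant at its lowest located minimum at ωB97M-V/def2-TZVP//B3LYP-D3(BJ)/def2-SVP in the gas phase. The blind forecast of 28.0 kcal/mol for the barrier in electronic energy above the reactant at its lowest located minimum at ωB97M-V/def2-TZVP//B3LYP-D3(BJ)/def2-SVP in the gas phase lies 2.6 kcal/mol over the calculated value. On the energy of the whole step, the blind forecast of -27.0 kcal/mol for the reaction energy in electronic energy between the separate, relaxed molecules of the two sides at ωB97M-V/def2-TZVP//B3LYP-D3(BJ)/def2-SVP in the gas phase lies 9.2 kcal/mol over the calculated value.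

The same saddle point can be quoted in other kinds of energy. Adding the zero-point term leads to a barrier of 23.9 kcal/mol in electronic energy with zero-point energy above the reactant at its lowest located minimum at ωB97M-V/def2-TZVP//B3LYP-D3(BJ)/def2-SVP in the gas phase. The thermal terms then lead to a barrier of 23.7 kcal/mol in enthalpy above the reactant at its lowest located minimum at ωB97M-V/def2-TZVP//B3LYP-D3(BJ)/def2-SVP in the gas phase. With the entropy term included, the result is a barrier of 24.6 kcal/mol in free energy (harmonic, 1 atm) above the reactant at its lowest located minimum at ωB97M-V/def2-TZVP//B3LYP-D3(BJ)/def2-SVP in the gas phase. With the other treatment of the soft vibrations, going from electronic energy to free energy (low modes after Grimme, 1 atm) at B3LYP-D3(BJ)/def2-SVP in the gas phase lowers the barrier, counted from the reactant at its lowest located minimum, by 1.2 kcal/mol. The standard state of a free energy for dissolved species is a fixed concentration of one mole per litre in place of a fixed pressure. In that standard state the step has a barrier of 24.6 kcal/mol in free energy (harmonic, 1 M) above the reactant at its lowest located minimum at ωB97M-V/def2-TZVP//B3LYP-D3(BJ)/def2-SVP in the gas phase.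

Last comes the level of theory: with the saddle point and the minima on both sides kept as optimised at B3LYP-D3(BJ)/def2-SVP, the barrier in electronic energy above the reactant at its lowest located minimum in the gas phase comes to 19.9 kcal/mol at B3LYP-D3(BJ)/def2-SVP, 23.0 kcal/mol at PBE0-D3(BJ)/def2-SVP, 24.1 kcal/mol at ωB97X-D/6-311+G(d,p), 24.9 kcal/mol at ωB97X-D/def2-TZVP and 25.4 kcal/mol at ωB97M-V/def2-TZVP. Against the geometry's own level, set against B3LYP-D3(BJ)/def2-SVP, PBE0-D3(BJ)/def2-SVP//B3LYP-D3(BJ)/def2-SVP raises the barrier, counted from the reactant at its lowest located minimum, by 3.1 kcal/mol, both in electronic energy in the gas phase. Likewise, set against B3LYP-D3(BJ)/def2-SVP, ωB97X-D/6-311+G(d,p)//B3LYP-D3(BJ)/def2-SVP raises the barrier, counted from the reactant at its lowest located minimum, by 4.2 kcal/mol, both in electronic energy in the gas phase. With the other basis, set against B3LYP-D3(BJ)/def2-SVP, ωB97X-D/def2-TZVP//B3LYP-D3(BJ)/def2-SVP raises the barrier, counted from the reactant at its lowest located minimum, by 5.0 kcal/mol, both in electronic energy in the gas phase.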